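On seeing `COC(=O)[N:7]=[N+:8]=[N-:9].CCO[CH:5]=[C:1](C)C>>CCO[C@@H:5]1[N:7](C(=O)OC)[N:8]=[N:9][C:1]1(C)C`, the forecaster reasoned that the ester group on N7 would make the azide the electrophile of the pair. As drawn, from left to right, this step is a 1,3-dipolar cycloaddition of an azide to an alkene. Partner A is `COC(=O)[N:7]=[N+:8]=[N-:9]`, which bears N7, N8 and N9, and partner B is `CCO[CH:5]=[C:1](C)C`, which bears C1 and C5. The chain of partner A runs N7, N8, N9, with the ester group on N7 and N9 at the free end. In partner B the ethoxy group stands on C5, and two methyl groups stand on C1. Two new bonds, N7-C5 and N9-C1, close a five-membered ring in the product `CCO[C@@H:5]1[N:7](C(=O)OC)[N:8]=[N:9][C:1]1(C)C`. C5-C1 drops to a single bond, and N7-N8 drops to a single bond as well.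

The forecaster reasoned that the ethoxy group would push electron density onto C1 and make the alkene nucleophilic. It reasoned that C1 should attack N9 and that C5 would bond to N7. N9-C1 was expected to lead the way in a single concerted event. N7-C5 was expected to trail because C5 should be the poorer nucleophile and N7 should be shielded by the ester group. The forecaster thought the two methyl groups on C1 would push the barrier up slightly. It judged that the electronic match of the two molecules would be good all the same. It expected an entropic penalty that would place the free-energy barrier well above the electronic barrier. The forecaster expected N9-C1 to be the short distance at the transition state and N7-C5 to be considerably longer. The forecaster concluded that bonds this long and a ring still open would place the transition state early.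

The setting, unless another is named: free energy (harmonic, 1 atm), ωB97M-V/def2-TZVP//B3LYP-D3(BJ)/def2-SVP, the gas phase, with a barrier measured from the separated molecules. The electronic surface shows a barrier that comes to 7.6 kcal/mol in electronic energy above the separated molecules at B3LYP-D3(BJ)/def2-SVP in the gas phase. The calculation gives a barrier that comes to 30.0 kcal/mol in free energy (harmonic, 1 atm) above the separated molecules at ωB97M-V/def2-TZVP//B3LYP-D3(BJ)/def2-SVP in the gas phase. The blind forecast of 26.0 kcal/mol for the barrier in free energy (harmonic, 1 atm) above the separated molecules at ωB97M-V/def2-TZVP//B3LYP-D3(BJ)/def2-SVP in the gas phase was 4.0 kcal/mol too low. Between the two ends of the step stands a reaction energy of -18.3 kcal/mol in free energy (harmonic, 1 atm) between the separate, relaxed molecules of the two sides at ωB97M-V/def2-TZVP//B3LYP-D3(BJ)/def2-SVP in the gas phase. Deforming the two molecules into their transition-state shapes costs energy, and the electronic distortion energy of partner A at B3LYP-D3(BJ)/def2-SVP in the gas phase, 27.0 kcal/mol, is larger than that of partner B, 9.2 kcal/mol. Set against that cost is an electronic interaction energy of -28.5 kcal/mol between the two distorted partners at the transition state at B3LYP-D3(BJ)/def2-SVP in the gas phase.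

Now the geometry. The optimised transition state has an N7-C5 distance of 2.37 Å at the transition state. The forecast of 2.60 Å for N7-C5 was 0.23 Å too long. The ring closure at the other end has an N9-C1 distance of 2.05 Å. The forecast of 2.02 Å for N9-C1 was 0.03 Å too short, which counts as a hit. The path ends with an N7-C5 distance of 1.46 Å at the product end of the path and an N9-C1 distance of 1.49 Å.

What of the electrons? Bond orders are Wiberg bond orders in the IAO basis and charges are IAO charges, at B3LYP-D3(BJ)/def2-SVP. The two forming bonds appear as N7-C5 with a bond order of 0.20 at the transition state and N9-C1 with a bond order of 0.40. The bonds of the azide chain and the alkene appear as N7-N8 with a bond order of 1.30, C5-C1 with a bond order of 1.39 and N8-N9 with a bond order of 2.09. For the frontier orbitals, the gap from the HOMO of partner A to the LUMO of partner B at B3LYP-D3(BJ)/def2-SVP, 9.1 eV, is larger than the gap from the HOMO of partner B to the LUMO of partner A at B3LYP-D3(BJ)/def2-SVP, 4.1 eV. Across the pair, partner B has given up 0.30 e of charge at the transition state.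

How far have the new bonds come? N7-C5 stands at 21% of its change in bond order at the transition state, and N9-C1 stands at 42% of its change in bond order. The two forming bonds have made 32% of their change in bond order on average. Along the path the bonds change in one stage. The blind forecast that the transition state would be early holds: the transition state is early.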